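`Cl[B-:6](Cl)([CH2:4][CH:7]=[CH2:9])[N+:3](C1CCC1)=[CH2:1]`

Two chlorine atoms sit on boron B6 and a cyclobutyl group sits on nitrogen N3, the two atoms being joined to each other, in the reaction drawn as `Cl[B-:6](Cl)([CH2:4][CH:7]=[CH2:9])[N+:3](C1CCC1)=[CH2:1]>>Cl[B:6](Cl)[N:3](C1CCC1)[CH2:1][CH2:9][CH:7]=[CH2:4]`. The step drawn here, read from left to right, is a transfer of the allyl group from boron to the imine carbon within the adduct of an allylborane with an imine, over a ring of six, giving an aminoborane. In the reactant `[CH2:9]=[CH:7][CH2:4][B-:6](Cl)(Cl)[N+:3](=[CH2:1])C1CCC1`, B6 is a four-coordinate centre with a formal negative charge. Besides the chlorines and N3 it carries the allyl chain through the methylene carbon C4, and that chain runs on through the methine carbon C7 to the terminal methylene carbon C9. N3 has the formal positive charge and is doubly bonded to the methylene carbon C1, the imine carbon. The bond C9-C1 forms and C4-B6 breaks. In the same step C9-C7 drops to a single bond, C7-C4 rises to a double bond, and N3-C1 drops to a single bond. The ring of six reacting atoms at the saddle point has the boat shape. New in the product `[CH2:4]=[CH:7][CH2:9][CH2:1][N:3]([B:6](Cl)Cl)C1CCC1` is a butenyl chain on N3, running from C1 through C9 and C7 to the alkene end C4, and a three-coordinate B6, with no formal charge on it or on N3. Barriers from the reactant at its lowest located minimum, in electronic energy, in the gas phase, on geometries optimised at B3LYP-D3(BJ)/def2-SVP. +4.5 kcal/mol: by so much this step's barrier moves from B3LYP-D3(BJ)/def2-SVP, 13.6 kcal/mol, to ωB97M-V/def2-TZVP, 18.1 kcal/mol. In its class 192 steps are computed alike, median move +3.8 kcal/mol; between +2.8 kcal/mol and +4.7 kcal/mol fall eight of ten moves: this step lies inside that span. What carries over to a next step computed alike is the barrier at B3LYP-D3(BJ)/def2-SVP plus the class's median, with an allowance of 1.0 kcal/mol, as an estimate of the barrier at ωB97M-V/def2-TZVP: eight of ten or more of the counted steps lay inside. The bare distance between this step's two barriers is 4.5 kcal/mol; the sum with the median is 17.4 kcal/mol, 0.7 kcal/mol the distance left: within the allowance. This step is itself among the 192 steps counted.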